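`C[C:2](=[O:4])[N-:9][N+:5]#[C:1]C(F)F`

A methyl group sits on the carbonyl carbon C2 and a difluoromethyl group sits on C1, at the two ends of the reacting chain in `C[C:2](=[O:4])[N-:9][N+:5]#[C:1]C(F)F>>C[c:2]1[o:4][c:1](C(F)F)[n:5][n:9]1`. The step drawn here, read from left to right, is a ring closure of an N-acyl nitrile imine to a 1,3,4-oxadiazole.

The reactant is one open-chain molecule with formal charges of opposite sign on two neighbouring nitrogens. N9 carries the negative charge, bears no hydrogen, and is bonded to C2 and to N5. N5 carries the positive charge; it has a single bond to N9 and a triple bond to C1. C2 is double-bonded to O4 and single-bonded to N9, and O4 has C2 as its one neighbour. C1 has N5 on one side and the carbon of the difluoromethyl group on the other, and that carbon bears two fluorines and one hydrogen. Read along the chain, the atoms run O4, C2, N9, N5, C1, and as drawn the two ends of this sequence share no bond.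

One bond forms: C1-O4, and it closes the ring. No bond breaks, and no hydrogen moves. Three bonds change their order. C2-O4 drops to a single bond. N9-C2 rises to a double bond. C1-N5, triple in the reactant, drops to a double bond. The methyl group and the difluoromethyl group stay on C2 and C1, and N9 and N5 stay bonded to each other. The product `C[c:2]1[n:9][n:5][c:1](C(F)F)[o:4]1` is a five-membered ring with no formal charges, in which O4 now bears both C1 and C2.

Counted from the reactant at its lowest located minimum; in this class one molecule passes through the saddle point; all at B3LYP-D3(BJ)/def2-SVP in the gas phase, the geometries and harmonic frequencies too. Added here is the change in zero-point energy, the energy that a molecule's vibrations keep even at absolute zero. In electronic energy 7.5 kcal/mol, with zero-point energy 7.0 kcal/mol: this reaction's correction comes to -0.5 kcal/mol. Four in five of 97 counted reactions of the class show a correction from -0.5 kcal/mol to -0.3 kcal/mol, median -0.4 kcal/mol. For a further reaction of the class: its electronic barrier less 0.4 kcal/mol, margin 0.1 kcal/mol: enough in at least four of five counted reactions. What the median correction gives here, 7.1 kcal/mol, misses the computed 7.0 kcal/mol by 0.1 kcal/mol: inside the margin.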